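`C/[CH:3]=[CH:5]/[CH:1]=[CH2:4].CN(C)C(=O)[CH:6]=[CH2:2]>>CN(C)C(=O)[C@H:6]1[CH2:4][CH:1]=[CH:5][C@H:3](C)[CH2:2]1`

`Cl/[CH:3]=[CH:5]/[CH:1]=[CH2:4].CN(C)C(=O)[CH:6]=[CH2:2]>>CN(C)C(=O)[C@H:6]1[CH2:4][CH:1]=[CH:5][C@H:3](Cl)[CH2:2]1`

The pair shown is made of two reactions of a single class: from left to right as drawn, a Diels-Alder reaction each time.

The methyl member and the chloro member have one molecule of their left-hand sides in common: an alkene of C6 and C2, with the dimethylamide group on C6. The other molecule on each left-hand side holds a chain of four carbons, C4, C1, C5 and C3, with the double bonds C4-C1 and C5-C3 joined through the single bond C1-C5. The right-hand side of each reaction is one molecule, holding a ring of six carbons: C6, C4, C1, C5, C3 and C2. The bonds it has that the left-hand side has not are C4-C6 and C3-C2, and these two new bonds close the ring. C1-C5 rises to a double bond. The double bonds C4-C1, C5-C3 and C6-C2 are gone, and each drops to a single bond. The one changed group is the substituent on C3: a methyl group in the methyl member, a chlorine atom in the chloro member. On the left-hand side it sits on C3 at the end of the chain. On the right-hand side it sits on that atom as a ring carbon bonded to C2 and C5. C3 is itself an atom whose bonds change.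

Neither kind of energy has structures of its own: structures and harmonic frequencies are those of B3LYP-D3(BJ)/def2-SVP; a reaction energy is, for both members, the difference between the separate, relaxed molecules of the two sides, left-hand side subtracted from right-hand side; the four reaction energies are computed at B3LYP-D3(BJ)/def2-SVP for the gas phase; lower means more negative or less positive, and a lower member is named only where the two differ by more than 1.0 kcal/mol; in the free energies the temperature is 298.15 K and each molecule is an ideal gas at 1 atm; both reactions join two molecules into one; the entropy lost with the free motion of two molecules enters only the free energy, with a plus sign.

In electronic energy the methyl member shows a reaction energy of -44.2 kcal/mol, the chloro member one of -50.4 kcal/mol, so that the chloro member lies 6.2 kcal/mol lower.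

The reaction energies in free energy are -24.6 kcal/mol (the methyl member) and -30.3 kcal/mol (the chloro member): a difference of 5.7 kcal/mol, and the chloro member lies lower.

On paper, the chloro member's reaction forwards and the methyl member's backwards add up to an exchange, whose energy is the chloro member's reaction energy less the methyl member's.

From electronic energy to free energy, +19.6 kcal/mol is the shift of the methyl member's reaction energy and +20.1 kcal/mol that of the chloro member's; the difference between the two changes by 0.5 kcal/mol, from -6.2 kcal/mol to -5.7 kcal/mol.

Within the class (3,577 counted pairs from 3,821 reactions), the median sizes are 18.9 kcal/mol for the shift of a reaction energy and 0.4 kcal/mol for the change of a difference; in eight pairs out of ten the change stays at 0.8 kcal/mol or less; of 2,301 pairs with a lower member in electronic energy, that member is still the lower in free energy in 2,071, the other one in none, and the call is too close in 230; that count includes this pair.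

Looking ahead to the next pair of this class, no correction is applied: the difference in electronic energy is taken over in free energy, and eight times out of ten that misses by 0.8 kcal/mol or less; in 2,071 of the 2,301 ranked pairs the lower member stays the same; the 0.4 kcal/mol of a difference compares with 18.9 kcal/mol for a reaction energy on its own: at least double; the accuracy of the harmonic treatment is not what these counts test.

The rule, applied to this pair, misses by 0.5 kcal/mol, within the 0.8 kcal/mol allowed; in electronic energy as in free energy, the lower reaction energy belongs to the chloro member.

How often such an estimate holds was counted on some computed cases of the class; for further cases it may hold less often.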